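Here is the molecule: `c1cc(cn2[c:9]([c:5]([n:6]c12)-[c:4]1[c:1](ccc[cH:3]1)[Cl:7])[NH:8]C1CCCCC1)Br`. Start at the bromine, on the six-membered ring. Walk around that ring to the fusion, where a ring nitrogen and a carbon are shared with a five-membered ring. Going round the five-membered ring from the shared nitrogen, you reach C9, which carries N8 and through it a cyclohexyl ring, then C5, then N6, which joins back onto the shared carbon. C5 holds the phenyl ring through C4, and that ring is the moving part, spinning on C4-C5. No bond forms or breaks: this is a biaryl-type turn through the plane. Around C4-C5, C1 bears a chlorine, C3 bears a hydrogen, C9 bears a nitrogen substituent and N6 is bare. At the saddle point C1 faces N6 and C3 faces C9. The structures and energies come from OrbMol v2 (a neural network potential).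

The forecaster worked from the drawing and the motion alone. The forecaster judged this passage the easier of the two, since the large chlorine stayed clear of the substituted side. It still looked costly, as the chlorine and the lone pair on N6 repelled each other both sterically and electrostatically, while H3 crowded N8 and the groups attached to it. Relief seemed available: the amine could pivot its cyclohexyl group away and pyramidalise, and the angles at C5 and C4 could splay as the five-membered ring opened its exterior angles. Some conjugation between the rings at planarity promised further compensation, which led the forecaster to call the barrier modest. For the minimum, the forecaster pictured clearly twisted rings, pushed apart by the ortho chlorine and the neighbouring amine and perhaps held by a weak contact from the amine hydrogen to the chlorine or the aryl face. The five-membered ring eased the crowding, the forecaster reasoned, so the ring planes were placed well short of perpendicular.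

Now for what came out of the calculation. The potential was trained to match ωB97M-V/def2-TZVPD. The angle between the two ring planes goes from about 55° at the start to 8° at the saddle and to about 60° at the end. The forecast of 50° for the twist at the start was about 5° too narrow. The torsion C1-C4-C5-C9 is -172° at the saddle. Contacts to copy down next. Where C1 passes N6, the nearest approach is Cl7···N6 at 2.91 Å. On the edge where C3 faces C9, the closest contact at the saddle point is H3···N8 at 2.24 Å. Then the frame. The angle C1-C4-C5 runs from 123° through 125° in the transition structure to 122°. C4-C5 reads 1.48 Å at the saddle, against 1.47 Å at the start and 1.47 Å at the end.

Energies go last in these notes. The measure is gas-phase electronic energy, from the starting minimum. The path climbs over a 5.6 kcal/mol barrier. The path started from a single starting conformer. On the barrier the forecaster said 4.0 kcal/mol, which is 1.6 kcal/mol too low. End minus start is 0.7 kcal/mol, too little to call one the lower. One item for the to-do list. The passage with C1 facing C9 was not computed.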